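`C[C@@H]1[C@@H](C(=O)N(C)C)[C@H:9]2[CH:1]=[CH:3][C@@H:6]1[N:2]=[N:8]2`

A: Start with what sits at the reacting atoms. C6 carries N2, C9 carries N8, and N2 is double-bonded to N8, a two-atom bridge across the ring. The ring carbon next to C6 bears a methyl group, and the ring carbon next to C9 bears the dimethylamide group. C1 and C3 are the alkene carbons, with C1 joined to C9 and C3 joined to C6. The carbon ring has six members.

B: Write the step out.

A: As drawn it is `C[C@@H]1[C@@H](C(=O)N(C)C)[C@H:9]2[CH:1]=[CH:3][C@@H:6]1[N:2]=[N:8]2>>C[C@@H]1[C@@H](C(=O)N(C)C)[CH:9]=[CH:1][CH:3]=[CH:6]1.[N:2]#[N:8]`. The step drawn here, read from left to right, is a retro-Diels-Alder loss of dinitrogen from the bicyclic adduct of an azine and an alkene.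

B: Which bonds change?

A: C6-N2 breaks and N8-C9 breaks. C1-C3 drops to a single bond, while C9-C1 and C6-C3 rise to double bonds. N2-N8 rises to a triple bond.

B: What would one expect from these structures alone?

A: The forecaster reasoned that the loss of dinitrogen would release a great deal of energy, so the transition state should lie early.

B: And the order of the two breaking bonds?

A: The forecaster argued, mistakenly, that the amide group could stabilise radical character at C9; in fact a saturated carbon lies between them and rules out conjugation. On the forecaster's premise, N8-C9 should run ahead of C6-N2.

B: One stage or several?

A: It thought that substituents on the saturated bridge would disturb the pericyclic core only slightly, and it expected a single stage through one transition state.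

B: And the height of the climb?

A: The forecaster judged that the loss of dinitrogen and the new conjugation would ease the barrier.

B: Then walk the path.

A: What follows is electronic energy at B3LYP-D3(BJ)/def2-SVP in the gas phase wherever nothing else is named, with each barrier counted from the minimum at the reactant end of the path. Bond orders are Wiberg bond orders in the IAO basis.

B: Where does the transition state lie?

A: The transition state comes at 25% of the stretch of the path in which the bonds change. Take C6-N2 and N8-C9: at 25% of the stretch of the path in which the bonds change the electronic energy at B3LYP-D3(BJ)/def2-SVP in the gas phase is 6.7 kcal/mol above the minimum at the reactant end of the path, with C6-N2 at 1.80 Å (bond order 0.61), N8-C9 at 1.84 Å (0.58). The blind forecast that the transition state would be early holds: the two breaking bonds have made 36% of their change in bond order at the transition state, on average: by that measure (under 40% early, over 60% late) it is early; where it lies on the way, in per cent of the stretch, is another measure.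

B: How high is the climb to it?

A: The calculation finds a barrier in electronic energy above the minimum at the reactant end of the path at ωB97M-V/def2-TZVP//B3LYP-D3(BJ)/def2-SVP in the gas phase that comes to 10.2 kcal/mol. Beside it stands a barrier in electronic energy above the minimum at the reactant end of the path at B3LYP-D3(BJ)/def2-SVP in the gas phase that comes to 6.7 kcal/mol. The blind forecast of 28.0 kcal/mol for the barrier in electronic energy above the minimum at the reactant end of the path at B3LYP-D3(BJ)/def2-SVP in the gas phase was 21.3 kcal/mol too high.

B: Do C6-N2 and N8-C9 change together or one after the other?

A: The blind forecast that N8-C9 would change before C6-N2 along the path does not hold: along the path N8-C9 and C6-N2 change together. C6-N2 is half changed at 34% of the stretch of the path in which the bonds change, and N8-C9 is half changed at 33% of that stretch. As for the shape of the path, the blind forecast that the path would run in one stage holds: along the path the bonds change in one stage.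

B: And further on, at C6-N2 and N8-C9?

A: At 75% of the stretch of the path in which the bonds change the electronic energy at B3LYP-D3(BJ)/def2-SVP in the gas phase is 16.3 kcal/mol below the minimum at the reactant end of the path, with C6-N2 at 2.33 Å (bond order 0.10), N8-C9 at 2.33 Å (0.10). At 75% of that stretch the path is not yet at its end: the energy there lies 20.9 kcal/mol above the minimum at the product end of the path. The path as a whole carries a reaction energy in electronic energy between the minima at the two ends of the path at B3LYP-D3(BJ)/def2-SVP in the gas phase that comes to -37.2 kcal/mol.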